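Start with the bonds that have to be made and broken in `C[C-:5]([N+:4](c1cccnc1)=[CH2:9])/[CH:1]=[C:3](/C)[CH3:2]>>C/[C:5]([N:4](c1cccnc1)[CH3:9])=[CH:1]/[C:3](C)=[CH2:2]`: H2-C9 forms and H2-C2 breaks. The step drawn here, read from left to right, is a [1,6] shift of hydrogen from a methyl group, cis to the dipole on the far carbon of the vinyl group, to the methylene end of a vinyl azomethine ylide, giving an N-methyl-1-aminodiene.

Now read the left side of the drawing with me, atom by atom. Which carbon holds H2? That is C2, a methyl carbon on C3. C3 carries a further methyl group as well, and it is double-bonded to C1. C1 is joined to C5, and C5 carries a methyl group of its own and a formal negative charge. Next comes N4, with a formal positive charge and the pyridine ring, and N4 is double-bonded to C9, the methylene end. Where does H2 have to go? To C9. Count the chain from C2 to C9 and you pass C3, C1, C5 and N4, so the chain holds six atoms.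

What else has to change in the drawing? Look at the right side. C2-C3 rises to a double bond and C1-C5 rises to a double bond. C3-C1 drops to a single bond and N4-C9 drops to a single bond. C9 now carries three hydrogens, the former H2 among them, and stands as a methyl group on N4. Both formal charges are gone, so you are left with a neutral molecule that has a diene running from C2 to C5.

Now for the calculation. Energies are given in electronic energy at B3LYP-D3(BJ)/def2-SVP in the gas phase and a barrier is counted from the minimum at the reactant end of the path, unless something else is named. Bond orders are Wiberg bond orders in the IAO basis and charges are IAO charges.

Keep your eye on H2-C2 and H2-C9. At 2% of the stretch of the path in which the bonds change, the electronic energy at B3LYP-D3(BJ)/def2-SVP in the gas phase is 0.8 kcal/mol above the minimum at the reactant end of the path, with H2-C9 at 1.93 Å (bond order 0.11), H2-C2 at 1.14 Å (0.83).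

Where does the transition state lie? The transition state lies at 33% of the stretch of the path in which the bonds change.

How high is the barrier? The calculation gives a barrier that comes to 2.2 kcal/mol in electronic energy above the minimum at the reactant end of the path at B3LYP-D3(BJ)/def2-SVP in the gas phase. Right beside it stands a barrier that comes to 4.4 kcal/mol in electronic energy above the minimum at the reactant end of the path at ωB97M-V/def2-TZVP//B3LYP-D3(BJ)/def2-SVP in the gas phase.

Is this transition state early or late? Early or late is judged here by the bond orders: on average the two forming and breaking bonds have come 28% of their way at the transition state (early under 40%, late over 60%), which makes it early; the place on the way, in per cent of the stretch, is a second measure. Along the path the bonds change in one stage.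

Back to H2-C9 and H2-C2 now. At 99% of the stretch of the path in which the bonds change, the electronic energy at B3LYP-D3(BJ)/def2-SVP in the gas phase is 21.3 kcal/mol below the minimum at the reactant end of the path, with H2-C9 at 1.10 Å (bond order 0.90), H2-C2 at 2.05 Å (0.04). Note that the point at 99% of that stretch is not the path's end: its energy stands 7.0 kcal/mol above the minimum at the product end of the path. The step has a -28.3 kcal/mol reaction energy in electronic energy between the minima at the two ends of the path at B3LYP-D3(BJ)/def2-SVP in the gas phase.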